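`O=[S@@:5](c1ncco1)[O:3][CH2:2][CH:9]=[CH2:1]`

An oxazole ring, joined through its carbon between nitrogen and oxygen, and a doubly bonded oxygen sit on sulfur S5 in `O=[S@@:5](c1ncco1)[O:3][CH2:2][CH:9]=[CH2:1]>>O=[S:5](c1ncco1)([CH2:1][CH:9]=[CH2:2])=[O:3]`. The step drawn here, read from left to right, is a [2,3] rearrangement of an allyl sulfinate to an allyl sulfone.

What is the molecule on the left? S5 carries three groups as drawn: the ring, the doubly bonded oxygen and O3, bound by a single bond. O3 links S5 to the allyl chain through C2, a methylene carbon. C2 is bonded to C9, and a double bond joins C9 to the methylene end C1. The drawing gives S5 a defined configuration.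

What is the molecule on the right? S5 carries four groups: the ring, two doubly bonded oxygens, one of them O3, and the allyl chain. The drawing gives S5 no configuration on this side.

Which bonds are new on the product side, and which are gone? C1-S5 forms, and it is the bond that ties the chain to sulfur. C2-O3 breaks. O3-S5 rises to a double bond. C9-C2 rises to a double bond, and C1-C9 drops to a single bond. C2 is the methylene end of the product chain, and C1 is the methylene carbon next to S5.

The comparison is of electronic energies in the gas phase; reaction energies are differences between the reactant and the product, each at its lowest located minimum; both levels are run on one set of geometries, from B3LYP-D3(BJ)/def2-SVP. From M06-2X/def2-TZVP to ωB97M-V/def2-TZVP this step's reaction energy goes from -6.2 kcal/mol to -8.6 kcal/mol: the reaction energy shifts by -2.4 kcal/mol. Within the class, over 98 counted steps, the same change of level shifts the reaction energy by -2.1 kcal/mol in the median, by -2.4 kcal/mol to -1.8 kcal/mol in eight of ten; this step is among those counted and lies at the lower end of that span. As to a further step of the class, the class's rule gives that step's reaction energy at ωB97M-V/def2-TZVP as the one at M06-2X/def2-TZVP less 2.1 kcal/mol, give or take 0.3 kcal/mol, as far as that span reaches from the median; it is the shift's spread that the margin measures: how near either level comes to the true value is another matter. Applied to this step, the rule turns -6.2 kcal/mol into -8.3 kcal/mol (less 2.1 kcal/mol); the calculation at ωB97M-V/def2-TZVP has -8.6 kcal/mol, 0.3 kcal/mol away, inside the margin; the rule aside, 2.4 kcal/mol separates the value at M06-2X/def2-TZVP from the value at ωB97M-V/def2-TZVP.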